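Notes to self, starting from the drawing: `C[C:8]1=[CH:9][C:7](=O)[C@@:2]1(C)C1CC1>>C/[C:8]([CH:9]=[C:7]=O)=[C:2](/C)C1CC1`. The reactant has a four-membered ring. C2 carries a methyl group and a cyclopropyl ring, and it is bonded to C7 and C8. C7 is the carbonyl carbon. C8 carries the other methyl group, and C9 carries a single hydrogen. The cyclopropyl ring and both methyl groups are still there, unchanged, in the drawn product.

What has to change? One bond breaks: C7-C2. C7-C9 rises to a double bond, C8-C2 rises to a double bond, and C9-C8 drops to a single bond. As drawn, from left to right, this step is an electrocyclic ring opening of a cyclobutenone to a vinylketene.

That leaves these open: how long is C7-C2 at the saddle point, how far has each ring bond moved there, does charge gather at either end of the breaking bond, how high is the barrier, and where does the step end?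

Lengths come straight from the optimised structures, which have C7-C2 measuring 1.57 Å at the reactant end of the path and C7-C2 measuring 2.12 Å at the transition state. For the progress of the bonds I need a convention: the bond orders are of Wiberg's kind, in the IAO basis and the charges are IAO charges, at B3LYP-D3(BJ)/def2-SVP. The saddle point has C7-C2 with a bond order of 0.39 at the transition state. C7-C2 stands at 59% of its change in bond order. The other ring bonds in that structure show C7-C9 with a bond order of 1.38, C8-C2 with a bond order of 1.29 and C9-C8 with a bond order of 1.35.

Where does this structure lie between reactant and product? The transition state is central. Is there any intermediate stage along the way? The path has a single stage.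

Now the two ends of the breaking bond, atom by atom. The calculation has C7 with a charge of 0.36 e at the reactant end of the path beside C7 with a charge of 0.38 e at the transition state. At the other end it has C2 with a charge of -0.01 e at the reactant end of the path beside C2 with a charge of -0.06 e at the transition state.

On to the energies. Unless the sentence names something else, read every energy as electronic energy at ωB97M-V/def2-TZVP on geometries from B3LYP-D3(BJ)/def2-SVP in the gas phase and every barrier as measured from the minimum at the reactant end of the path. How high is the climb? Opening this ring takes a barrier that comes to 32.1 kcal/mol in electronic energy above the minimum at the reactant end of the path at ωB97M-V/def2-TZVP//B3LYP-D3(BJ)/def2-SVP in the gas phase. And where does the step end? The calculation closes the step with a reaction energy that comes to 4.8 kcal/mol in electronic energy between the minima at the two ends of the path at ωB97M-V/def2-TZVP//B3LYP-D3(BJ)/def2-SVP in the gas phase.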